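The forecaster thought of substitution at once: alkyl groups on a double bond should raise the energy of its filled orbital and make it a better nucleophile. Here is the drawing that prompted the thought, so read it along with me: `N#CC[C:6]1=[CH:10]CCCC1.C[C:7](=[O:8])[O:3][OH:1]>>N#CC[C@@:6]12CCCC[C@@H:10]1[O:1]2.C[C:7]([OH:8])=[O:3]`. The step drawn here, read from left to right, is an epoxidation of an alkene by a peracid (the Prilezhaev reaction). Partner A is `N#CC[C:6]1=[CH:10]CCCC1`, which bears C6 and C10, and partner B is `C[C:7](=[O:8])[O:3][OH:1]`, which bears O1, O3, H1, C7 and O8.

What can you read off the drawing alone? Partner A is a six-membered ring, and its double bond joins C6 to C10. C6 bears the cyanomethyl group, while C10 bears one hydrogen. In partner B, O1 carries H1 and is bonded to O3, and O3 is bonded to C7, which also carries O8 as a carbonyl oxygen. As drawn, C6-O1, C10-O1 and H1-O8 form, while O1-H1 and O1-O3 break.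

Now follow the forecaster a little further. The cyano group stands one carbon away from C6. The forecaster reasoned that this group would withdraw density and partly offset the gain from the alkyl groups. It judged that the barrier would be that of an ordinary trisubstituted alkene, perhaps a little above a purely alkyl-substituted one. The forecaster argued that two molecules joining in one ordered transition state would add an entropic penalty to the electronic barrier.

What about the geometry? The forecaster reasoned that the transfer of O1 would be asymmetric. It thought that the more substituted C6 would bear more of the developing positive charge. O1 should therefore sit closer to C10, the less substituted carbon. The forecaster pictured H1 as still attached to O1, with that bond only slightly stretched toward O8. It expected the oxygen-oxygen bond to be stretched but unbroken. It also expected the carbon-oxygen bonds to be short of their final length. The transition state should therefore look like the reactants and come early.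

Now turn to the calculation, and begin with the frontier orbitals of the two partners. The gap from the HOMO of partner B to the LUMO of partner A at B3LYP-D3(BJ)/def2-SVP, 7.7 eV, is larger than the gap from the HOMO of partner A to the LUMO of partner B at B3LYP-D3(BJ)/def2-SVP, 6.6 eV.

How high is the climb? To answer that, you need the ground rules for the energies: here the level is ωB97M-V/def2-TZVP//B3LYP-D3(BJ)/def2-SVP in the gas phase, energies are told in free energy (low modes after Grimme, 1 atm) and a barrier is measured from the separated molecules, save where something else is named. The barrier in free energy (low modes after Grimme, 1 atm) above the separated molecules in the gas phase, always with the saddle point and the minima on both sides as optimised at B3LYP-D3(BJ)/def2-SVP, comes to 21.2 kcal/mol at B3LYP-D3(BJ)/def2-SVP, 20.0 kcal/mol at B3LYP-D3(BJ)/6-31G(d), 27.7 kcal/mol at PBE0-D3(BJ)/def2-TZVP, 31.5 kcal/mol at ωB97X-D/def2-SVP and 33.8 kcal/mol at ωB97M-V/def2-TZVP. The blind forecast of 24.0 kcal/mol for the barrier in free energy (low modes after Grimme, 1 atm) above the separated molecules at ωB97M-V/def2-TZVP//B3LYP-D3(BJ)/def2-SVP in the gas phase lies 9.8 kcal/mol under the calculated value.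

And where does the whole step end? The calculation arrives at a reaction energy that comes to -50.7 kcal/mol between the separate, relaxed molecules of the two sides, in free energy (low modes after Grimme, 1 atm) at ωB97M-V/def2-TZVP//B3LYP-D3(BJ)/def2-SVP in the gas phase.

Let us walk around the saddle point, bond by bond. What lies between O1 and C10? The optimised structure has a C10-O1 distance of 2.16 Å at the transition state. The forecast of 2.05 Å for C10-O1 is 0.11 Å shorter than the calculated value and counts as a hit. And the partner of that bond, on the other carbon? C6-O1 at the transition state, 2.02 Å, is shorter than C10-O1, 2.16 Å. The forecaster's guess that O1 would sit closer to C10 does not hold.

Next, look at the bond to H1. The path opens with an O1-H1 distance of 0.99 Å at the reactant end of the path and reaches an O1-H1 distance of 1.01 Å at the transition state. The forecast of 1.02 Å for O1-H1 is 0.01 Å longer than the calculated value and counts as a hit.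

Two links remain for you to inspect. The O1-O3 link starts from an O1-O3 distance of 1.43 Å at the reactant end of the path and comes to an O1-O3 distance of 1.86 Å at the transition state. On the receiving side of H1, the saddle point has an H1-O8 distance of 1.61 Å.

Lengths alone leave one question open: how far has each bond come? For that, take up a second measure: charges are IAO charges and bond orders are Wiberg bond orders in the IAO basis, at B3LYP-D3(BJ)/def2-SVP. Take the two new bonds to O1 as your starting point: the bond order of C6-O1 at the transition state, 0.31, and that of C10-O1, 0.28, are about the same. Then compare the two bonds that break: the bond order of O1-O3 at the transition state, 0.50, is smaller than that of O1-H1, 0.71.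

How much electron density has crossed between the molecules by this point? Partner A has given up 0.36 e of charge at the transition state, and partner B has taken up 0.36 e of charge at the transition state.

What does the path look like as a whole? The path runs in one stage, with a synchronicity of 0.71 at the transition state. Within that one path, along the path O1-O3 changes before O1-H1, and along the path H1-O8 and O1-H1 change together.

Finally, put the progress of each bond side by side. O1-O3 has made 49% of its change in bond order at the transition state. C6-O1 has made 34% of its change in bond order, and C10-O1 has made 30% of its change in bond order. H1-O8 has made 14% of its change in bond order, and O1-H1 has made 9% of its change in bond order. Across the bonds of this step, the several forming and breaking bonds have made 27% of their change in bond order on average. The blind forecast that the transition state would be early holds: the saddle point is early.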